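Of the bonds to be made and broken in `C[c:8]1[n:2][n:3][cH:10][n:4][n:11]1.Br[C:9]#[CH:5]>>C[C@:8]12[N:2]=[N:3][C@H:10]([N:4]=[N:11]1)[C:9](Br)=[CH:5]2`, the two to be made are C8-C5 and C10-C9, and none is drawn as broken. The step drawn here, read from left to right, is a Diels-Alder reaction of an azine with an alkyne. The azine is a tetrazine, a six-membered ring of four nitrogen atoms and two carbon atoms. C8 bears the methyl group and C10 a hydrogen. These two carbons stand opposite each other in the ring, linked through N2 and N3 on one side and through N11 and N4 on the other. The alkyne is bromoacetylene, in which C9 bears the bromine and C5 a hydrogen. The new bonds join C8 to C5 and C10 to the bromine-bearing C9. In the product, C8 and C10 are bridgeheads joined by three two-atom bridges, N2-N3, N11-N4 and C5-C9, each drawn as a double bond. C8-N2, C8-N11, N3-C10 and N4-C10 are drawn single. C8 now bears the methyl group, N2, N11 and C5, and C10 bears hydrogen, N3, N4 and C9. Gas phase, electronic energies, barriers from the separated molecules; the geometries come from B3LYP-D3(BJ)/def2-SVP. At B3LYP/def2-SVP this step's barrier is 23.4 kcal/mol, at B3LYP-D3(BJ)/def2-SVP 15.2 kcal/mol: a move by -8.2 kcal/mol. The median move among 182 steps of its class computed alike is -9.1 kcal/mol; between -10.9 kcal/mol and -7.2 kcal/mol fall eight of ten moves: this step lies inside that span. The B3LYP-D3(BJ)/def2-SVP barrier of a next step computed alike is estimated from its B3LYP/def2-SVP barrier by adding the class's median, and 1.9 kcal/mol is the allowance: in the class itself that held for eight of ten or more of the steps. Left as it stands, this step's 23.4 kcal/mol at B3LYP/def2-SVP lies 8.2 kcal/mol from its barrier at B3LYP-D3(BJ)/def2-SVP; the sum comes to 14.3 kcal/mol with the median, 0.9 kcal/mol away: within the allowance. The 182 steps counted include this step.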